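Let us begin with what stands on the board. The first molecule is `C/[C:7](c1ccc(Cl)cc1)=[S+:5]\[O-:3]`. Its C7 carries a methyl group and a chlorophenyl ring, and it is double-bonded to S5. S5 bears the formal positive charge and is joined to O3, which bears the formal negative charge. The second molecule is `C[C:2]#[C:6]Br`. Here C2 and C6 share a triple bond, with a methyl group on C2 and a bromine on C6. So we have two ends on the first molecule, C7 and O3, and two carbons on the second, and we can pair them in two ways.

One pairing is drawn as `C/[C:7](c1ccc(Cl)cc1)=[S+:5]\[O-:3].C[C:2]#[C:6]Br>>C[C@@:7]1(c2ccc(Cl)cc2)[S:5][O:3][C:6](Br)=[C:2]1C`. Here C7-C2 forms and O3-C6 forms, and we call this the path with the bromo-bearing carbon at oxygen. Its product, `C[C:2]1=[C:6](Br)[O:3][S:5][C@@:7]1(C)c1ccc(Cl)cc1`, has the bromine on the ring carbon next to O3. The other pairing is drawn as `C/[C:7](c1ccc(Cl)cc1)=[S+:5]\[O-:3].C[C:2]#[C:6]Br>>C[C@@:7]1(c2ccc(Cl)cc2)[S:5][O:3][C:2](C)=[C:6]1Br`. Now C7-C6 forms and O3-C2 forms, and this is the path with the bromo-bearing carbon at carbon. Its product, `C[C:2]1=[C:6](Br)[C@:7](C)(c2ccc(Cl)cc2)[S:5][O:3]1`, has the bromine on the ring carbon next to C7. Each product holds a ring of five atoms, and in both C7-S5 drops to a single bond and C2-C6 drops to a double bond.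

What would we guess from these drawings alone? The forecaster reasoned that the bromine would pull electrons from C6 and leave that carbon positively polarized. The forecaster thought that C6 would then be the natural partner for the negatively charged O3. It reasoned that C2 should suit C7, the electrophilic site of the dipole. It also argued that C7 should meet the alkyne carbon with the smaller substituent, and that this would be the methyl-bearing C2. The forecaster expected that the bromo-bearing carbon at oxygen path would have the lower barrier, and it guessed a definite gap in its favour.

Energies are given in electronic energy at ωB97M-V/def2-TZVP//B3LYP-D3(BJ)/def2-SVP in the gas phase, unless something else is named, and a barrier is counted from the separated molecules. On the order of the two barriers, the blind forecast that the bromo-bearing carbon at oxygen path would have the lower barrier does not hold: the barrier in electronic energy above the separated molecules at ωB97M-V/def2-TZVP//B3LYP-D3(BJ)/def2-SVP in the gas phase on the bromo-bearing carbon at oxygen path, 23.3 kcal/mol, is higher than that on the bromo-bearing carbon at carbon path, 19.9 kcal/mol. The blind forecast of 2.0 kcal/mol for the gap by which the bromo-bearing carbon at oxygen path would lie below the other, both barriers taken in electronic energy above the separated molecules at ωB97M-V/def2-TZVP//B3LYP-D3(BJ)/def2-SVP in the gas phase, came out 5.4 kcal/mol too large.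

Now we follow each pairing to its saddle point, where the reacting atoms form a ring of five atoms. For the pairing of C7 with C2, the optimised structure has C7-C2 at 2.33 Å and O3-C6 at 2.10 Å at the transition state of the bromo-bearing carbon at oxygen path. The pairing of C7 with C6 shows C7-C6 at 2.29 Å and O3-C2 at 2.16 Å at the transition state of the bromo-bearing carbon at carbon path. By bond order is meant the Wiberg bond order in the IAO basis, at B3LYP-D3(BJ)/def2-SVP. In the calculation, the transition state is early in both paths, and the two paths are about the same in the mean share of their change in bond order that the two forming bonds have made and the synchronicity, all at the transition state.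

We now set the two paths side by side. The bromo-bearing carbon at carbon path is favoured over the bromo-bearing carbon at oxygen path, of the paths computed. The barrier in electronic energy above the separated molecules at ωB97M-V/def2-TZVP//B3LYP-D3(BJ)/def2-SVP in the gas phase of the bromo-bearing carbon at oxygen path lies 3.4 kcal/mol above that of the bromo-bearing carbon at carbon path.

Next we turn to the two ring products on the board: the reaction energy in electronic energy between the separate, relaxed molecules of the two sides at ωB97M-V/def2-TZVP//B3LYP-D3(BJ)/def2-SVP in the gas phase on the bromo-bearing carbon at oxygen path, -50.8 kcal/mol, is higher than that on the bromo-bearing carbon at carbon path, -54.3 kcal/mol. The same two saddle points have a second set of barriers: the barrier in electronic energy above the separated molecules at B3LYP-D3(BJ)/def2-SVP in the gas phase on the bromo-bearing carbon at carbon path, 10.5 kcal/mol, is lower than that on the bromo-bearing carbon at oxygen path, 13.9 kcal/mol.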